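Two bonds have to be made between `C/[CH:6]=[N+:3](/C)[O-:7]` and `CO[CH:2]=[CH2:8]`: one from C6 to an alkene carbon, and one from O7 to the other alkene carbon. As drawn, no bond breaks outright; C6-N3 and C8-C2 each drop to a single bond, and a ring of five atoms closes. C6 carries a methyl group and N3 another, while N3 bears the formal positive charge and O7 the negative one. On the alkene, the methoxy group stands on C2, and C8 is a methylene end.

The two ends of the alkene differ, and that gives a fork. In the substituted carbon at oxygen orientation, O7-C2 forms and C6-C8 is the other new bond. In the substituted carbon at carbon orientation, C6-C2 forms and O7-C8 is the other new bond. Each orientation comes in an endo and an exo form, and the four paths lead to four different products. The endo substituted carbon at oxygen path gives `CO[C@H]1C[C@H](C)N(C)O1`, the endo substituted carbon at carbon path gives `CO[C@@H]1CON(C)[C@H]1C`, the exo substituted carbon at oxygen path gives `CO[C@@H]1C[C@H](C)N(C)O1`, and the exo substituted carbon at carbon path gives `CO[C@@H]1CON(C)[C@@H]1C`.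

Anyone who wants one of these rings has a few plain questions. How far have the two new bonds come at each transition state? How high is each barrier, counted from the same starting pair? What goes along with those barriers?

To say how far a bond has come, the bond orders are of Wiberg's kind, in the IAO basis, at B3LYP-D3(BJ)/def2-SVP. With C2 going to O7, start from the endo form: C6-C8 has made 42% of its change in bond order at the transition state of the endo substituted carbon at oxygen path, and O7-C2 has made 30% of its change in bond order. For the pair, on average the two forming bonds stand at 36% of their change in bond order. The exo form makes the same two bonds: C6-C8 has made 41% of its change in bond order at the transition state of the exo substituted carbon at oxygen path, and O7-C2 has made 29% of its change in bond order. Here on average the two forming bonds stand at 35% of their change in bond order.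

Swap the ends of the alkene and the new bonds are C6-C2 and O7-C8. In the endo form, C6-C2 has made 43% of its change in bond order at the transition state of the endo substituted carbon at carbon path, and O7-C8 has made 39% of its change in bond order. For this pair, on average the two forming bonds stand at 41% of their change in bond order. In the exo form, C6-C2 has made 44% of its change in bond order at the transition state of the exo substituted carbon at carbon path, and O7-C8 has made 43% of its change in bond order. Again for the pair, on average the two forming bonds stand at 44% of their change in bond order.

Now for the energies: what follows is electronic energy at ωB97M-V/def2-TZVP on geometries from B3LYP-D3(BJ)/def2-SVP in the gas phase, with each barrier counted from the separated molecules, wherever nothing else is named. Laid side by side, the four paths stand in rising order of the barrier in electronic energy above the separated molecules at ωB97M-V/def2-TZVP//B3LYP-D3(BJ)/def2-SVP in the gas phase: the exo substituted carbon at oxygen path, 13.3 kcal/mol; the endo substituted carbon at oxygen path, 14.7 kcal/mol; the endo substituted carbon at carbon path, 20.9 kcal/mol; the exo substituted carbon at carbon path, 23.8 kcal/mol. Within the orientation that joins C2 to O7, the exo substituted carbon at oxygen path is favoured over the endo substituted carbon at oxygen path, of the paths computed. In the calculation, the barrier in electronic energy above the separated molecules at ωB97M-V/def2-TZVP//B3LYP-D3(BJ)/def2-SVP in the gas phase of the endo substituted carbon at oxygen path lies 1.4 kcal/mol above that of the exo substituted carbon at oxygen path. Turning to the other orientation, the barrier in electronic energy above the separated molecules at ωB97M-V/def2-TZVP//B3LYP-D3(BJ)/def2-SVP in the gas phase of the endo substituted carbon at carbon path lies 7.6 kcal/mol above that of the exo substituted carbon at oxygen path. Across all four, the calculation shows a range of 10.5 kcal/mol between the lowest and the highest value of the barrier in electronic energy above the separated molecules at ωB97M-V/def2-TZVP//B3LYP-D3(BJ)/def2-SVP in the gas phase in the series.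

Where on the path does each transition state stand? For the orientation joining C2 to O7, the transition state of the exo substituted carbon at oxygen path is early, and the transition state of the endo substituted carbon at oxygen path is early. For the orientation joining C2 to C6, the transition state of the endo substituted carbon at carbon path is central, and the transition state of the exo substituted carbon at carbon path is central. How evenly do the two new bonds form at each one? The calculation has them in rising order of the synchronicity at the transition state: the exo substituted carbon at oxygen path, 0.82, and the endo substituted carbon at oxygen path, 0.84, about the same; the endo substituted carbon at carbon path, 0.95, and the exo substituted carbon at carbon path, 0.98, about the same.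

Does the share of bond change made at the transition state go along with the barrier?

Among the four paths, in every pair that differs in both, the lower barrier in electronic energy above the separated molecules at ωB97M-V/def2-TZVP//B3LYP-D3(BJ)/def2-SVP in the gas phase goes with the smaller mean share of their change in bond order that the two forming bonds have made at the transition state; in three further pairs the barrier differs though that share does not.

Now the products, all four built from the same atoms. Their energies stand in rising order of the reaction energy in electronic energy between the separate, relaxed molecules of the two sides at ωB97M-V/def2-TZVP//B3LYP-D3(BJ)/def2-SVP in the gas phase: the exo substituted carbon at oxygen path, -36.6 kcal/mol, and the endo substituted carbon at oxygen path, -36.1 kcal/mol, about the same; the exo substituted carbon at carbon path, -27.1 kcal/mol, and the endo substituted carbon at carbon path, -27.0 kcal/mol, about the same.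

Does the reaction energy go along with the barrier here?

Among the four paths, in every pair that differs in both, the lower barrier in electronic energy above the separated molecules at ωB97M-V/def2-TZVP//B3LYP-D3(BJ)/def2-SVP in the gas phase goes with the lower reaction energy between the separate, relaxed molecules of the two sides; in two further pairs the barrier differs though the reaction energy does not.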